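Bonds to make in `CS[c:6]1o[cH:7][cH:8][cH:2]1.Fc1cccc([CH:3]=[O:1])c1>>CS[C@:6]12O[C@H:7]([CH:8]=[CH:2]1)[O:1][C@H:3]2c1cccc(F)c1`: C6-C3 and C7-O1. Both are new links between the two molecules. C6 is the ring carbon that carries the methylthio group, and C3 is the carbonyl carbon. C7 is the ring carbon on the other side of the ring oxygen, and O1 is the carbonyl oxygen. The other changes are inside the two molecules. C3-O1 drops to a single bond. In the five-membered ring, C6-C2 and C8-C7 drop to single bonds, and C2-C8 rises to a double bond. The ring oxygen stays bonded to C6 and C7, which end up as the two bridgeheads of a bicyclic product, spanned by the ring oxygen, by C2 and C8, and by C3 and O1. The methylthio group stays on C6, and the fluorophenyl ring stays on C3.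

The step drawn here, read from left to right, is a hetero-Diels-Alder reaction of a diene with a heterodienophile.

The saddle point and the minima on both sides were optimised at B3LYP-D3(BJ)/def2-SVP in gas phase, and the other two levels are single points on those geometries. At the saddle point the reacting atoms form a ring of six atoms, and the shape is exo. Open questions for these notes: how high is this saddle point at the geometry's own level, what do the single points make of it, and where does the product side land?

The setting, unless another is named: electronic energy, B3LYP-D3(BJ)/def2-SVP, the gas phase, with a barrier measured from the separated molecules. The optimised structures give a barrier that comes to 23.5 kcal/mol in electronic energy above the separated molecules at B3LYP-D3(BJ)/def2-SVP in the gas phase. The single point that swaps the basis set alone gives a barrier that comes to 28.0 kcal/mol in electronic energy above the separated molecules at B3LYP-D3(BJ)/def2-TZVP//B3LYP-D3(BJ)/def2-SVP in the gas phase. The single point that swaps functional and basis set gives a barrier that comes to 22.1 kcal/mol in electronic energy above the separated molecules at M06-2X/6-31G(d)//B3LYP-D3(BJ)/def2-SVP in the gas phase.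

Now the product side, against the reactants, with the levels in the same order. The optimised minima give an 8.0 kcal/mol reaction energy in electronic energy between the separate, relaxed molecules of the two sides at B3LYP-D3(BJ)/def2-SVP in the gas phase. Next comes a 13.2 kcal/mol reaction energy in electronic energy between the separate, relaxed molecules of the two sides at B3LYP-D3(BJ)/def2-TZVP//B3LYP-D3(BJ)/def2-SVP in the gas phase. The remaining single point gives a 0.4 kcal/mol reaction energy in electronic energy between the separate, relaxed molecules of the two sides at M06-2X/6-31G(d)//B3LYP-D3(BJ)/def2-SVP in the gas phase.

Back to the barrier, and how far each single point stands from the geometry's own level, in that same order. In electronic energy in the gas phase, the change from B3LYP-D3(BJ)/def2-SVP to B3LYP-D3(BJ)/def2-TZVP//B3LYP-D3(BJ)/def2-SVP raises the barrier, counted from the separated molecules, by 4.5 kcal/mol. In electronic energy in the gas phase, the change from B3LYP-D3(BJ)/def2-SVP to M06-2X/6-31G(d)//B3LYP-D3(BJ)/def2-SVP lowers the barrier, counted from the separated molecules, by 1.4 kcal/mol. Outside that comparison, ωB97M-V/def2-TZVP, which benchmarks usually find more accurate, gives this step a reaction energy of +3.0 kcal/mol on the same geometries.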